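Begin with what the drawing shows: `[CH2:8]=[N+:2]=[N-:6].COC[C:5]#[N:1]>>COC[C:5]1=[N:1][N:6]=[N:2][CH2:8]1`. C5, the carbon of the cyano group, carries a methylene that bears a methoxy group, and N1, at the other end of that triple bond, carries no substituent. C8 of the diazo partner `[CH2:8]=[N+:2]=[N-:6]` carries two hydrogens. The chain runs from C8 through N2, which has the formal positive charge, to the terminal N6, which has the formal negative charge.

As drawn, from left to right, this step is a 1,3-dipolar cycloaddition of a diazo compound to a cyano group.

Two bonds form, C8-C5 and N6-N1, and they close a ring of five atoms in `COC[C:5]1=[N:1][N:6]=[N:2][CH2:8]1`: C5, N1, N6, N2 and C8. C8-N2 drops to a single bond. C5-N1 is drawn triple on the left and double on the right.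

A careful reader asks several things of any barrier for this step. What kind of energy is being quoted? From which starting point is it counted? How far does it move with the level of theory, and how far with the medium?

A number means little until its terms are stated: here the level is ωB97M-V/def2-TZVP//B3LYP-D3(BJ)/def2-SVP in the gas phase, energies are told in electronic energy and a barrier is measured from the separated molecules, save where something else is named. On those terms the calculation gives an 18.0 kcal/mol barrier at ωB97M-V/def2-TZVP//B3LYP-D3(BJ)/def2-SVP in the gas phase, in electronic energy, above the separated molecules.

That zero takes the two molecules as apart. At the reactant end of the path, however, the partners form a complex, and this minimum is a starting point of its own. Counted from that complex, the same saddle point has a 20.5 kcal/mol barrier at ωB97M-V/def2-TZVP//B3LYP-D3(BJ)/def2-SVP in the gas phase, in electronic energy, above the complex of the two partners.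

How far apart do the two zeros lie at the level that produced the geometries? Counted from the complex of the two partners the barrier in electronic energy at B3LYP-D3(BJ)/def2-SVP in the gas phase is 4.6 kcal/mol higher than counted from the separated molecules. One caution: in a basis of this size each partner borrows the other's basis functions once the two are close, which lowers the complex and the transition state by a few kcal/mol against the separated molecules (basis-set superposition).

With the structures kept fixed, what does each level make of the climb? On the geometries optimised at B3LYP-D3(BJ)/def2-SVP, the saddle point's and those of the minima on both sides, the barrier in electronic energy above the separated molecules in the gas phase comes to 14.1 kcal/mol at B3LYP-D3(BJ)/def2-SVP, 12.2 kcal/mol at B3LYP-D3(BJ)/6-31G(d), 17.2 kcal/mol at M06-2X/6-311+G(d,p), 16.4 kcal/mol at ωB97X-D/def2-SVP and 18.0 kcal/mol at ωB97M-V/def2-TZVP.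

What does each change of level amount to, taken against the geometry's own level? Going through them one at a time, in electronic energy in the gas phase, the change from B3LYP-D3(BJ)/def2-SVP to B3LYP-D3(BJ)/6-31G(d)//B3LYP-D3(BJ)/def2-SVP lowers the barrier, counted from the separated molecules, by 1.9 kcal/mol. Next, in electronic energy in the gas phase, the change from B3LYP-D3(BJ)/def2-SVP to M06-2X/6-311+G(d,p)//B3LYP-D3(BJ)/def2-SVP raises the barrier, counted from the separated molecules, by 3.1 kcal/mol. Then, in electronic energy in the gas phase, the change from B3LYP-D3(BJ)/def2-SVP to ωB97X-D/def2-SVP//B3LYP-D3(BJ)/def2-SVP raises the barrier, counted from the separated molecules, by 2.3 kcal/mol.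

Does a continuum around the molecules move the number? Two models of one solvent come next: at B3LYP-D3(BJ)/def2-SVP, in electronic energy, a conductor-like polarizable continuum model of acetonitrile in place of the gas phase moves the barrier, counted from the separated molecules, by 0.6 kcal/mol: the two values count as about the same, and at B3LYP-D3(BJ)/def2-SVP, in electronic energy, the SMD (solvation model based on density) continuum model of acetonitrile in place of the gas phase lowers the barrier, counted from the separated molecules, by 1.6 kcal/mol. Two models of a second solvent complete the count: at B3LYP-D3(BJ)/def2-SVP, in electronic energy, a conductor-like polarizable continuum model of toluene in place of the gas phase moves the barrier, counted from the separated molecules, by 0.2 kcal/mol: the two values count as about the same, and at B3LYP-D3(BJ)/def2-SVP, in electronic energy, the SMD (solvation model based on density) continuum model of toluene in place of the gas phase moves the barrier, counted from the separated molecules, by 0.8 kcal/mol: the two values count as about the same.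

Where does the step lead once the ring has closed? The path has a -8.9 kcal/mol reaction energy at B3LYP-D3(BJ)/def2-SVP in the gas phase, in electronic energy, between the minima at the two ends of the path. The step shows a -14.1 kcal/mol reaction energy at ωB97M-V/def2-TZVP//B3LYP-D3(BJ)/def2-SVP in the gas phase, in electronic energy, between the minima at the two ends of the path.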